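Read off the drawn structures, the three-nitrogen partner `CC(=O)[N-:5]/[N+:8](C)=[N:6]/C` has an acetyl group on the terminal nitrogen N5, a methyl group on the central nitrogen N8 and a methyl group on the other terminal nitrogen N6. Formally N5 bears the negative charge and N8 the positive one, and N8 is doubly bonded to N6. The alkyne `C[C:7]#[C:9]CC#N` has a methyl group on C7 and a cyanomethyl group on C9. Its two ends carry different groups, so the termini of the nitrogen chain can add in two orientations. Both orientations close a ring of five atoms, three nitrogens and two carbons. Path 2 is drawn as `CC(=O)[N-:5]/[N+:8](C)=[N:6]/C.C[C:7]#[C:9]CC#N>>CC(=O)[N:5]1[N:8](C)[N:6](C)[C:9](CC#N)=[C:7]1C`: N6-C9 forms and N5-C7 forms, giving `CC(=O)N1C(C)=C(CC#N)N(C)N1C`. Path 1 is drawn as `CC(=O)[N-:5]/[N+:8](C)=[N:6]/C.C[C:7]#[C:9]CC#N>>CC(=O)[N:5]1[N:8](C)[N:6](C)[C:7](C)=[C:9]1CC#N`: N6-C7 forms and N5-C9 forms, giving `CC(=O)N1C(CC#N)=C(C)N(C)N1C`. In both rings the two carbons are joined by a double bond and the three nitrogens by single bonds.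

From the structures alone, the acetyl group should draw the negative charge on N5 into its carbonyl. The forecaster reasoned that N6 would then be the stronger nucleophilic end of the chain. The cyano group should pull density from C9 through the saturated carbon, and the forecaster took that pull to make C9 the slightly more electrophilic carbon, a premise that is probably mistaken, as such a pull tends to make the far carbon, C7, the more electrophilic one. On that premise the forecaster argued that N6 on C9 would be the matched pairing, and that N5 would go onto C7. The forecaster expected that path 2 would have the lower barrier. The forecaster judged that a purely inductive effect from so remote a group would limit the gap between the two barriers.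

Barriers are counted from the separated molecules; unless something else is named they are given in electronic energy, in the gas phase, at ωB97M-V/def2-TZVP//B3LYP-D3(BJ)/def2-SVP. The blind forecast that path 2 would have the lower barrier does not hold: the barrier in electronic energy above the separated molecules at ωB97M-V/def2-TZVP//B3LYP-D3(BJ)/def2-SVP in the gas phase on path 1, 8.8 kcal/mol, is lower than that on path 2, 10.2 kcal/mol. As to the size of the gap, the blind forecast of 1.5 kcal/mol for the gap by which path 2 would lie below the other, both barriers taken in electronic energy above the separated molecules at ωB97M-V/def2-TZVP//B3LYP-D3(BJ)/def2-SVP in the gas phase, came out 2.9 kcal/mol too large.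

The forming bonds at the two saddle points are the next question. In both paths the reacting atoms form a ring of five atoms at the transition state. Bond orders are Wiberg bond orders in the IAO basis, at B3LYP-D3(BJ)/def2-SVP. The transition state is early in both paths. Turning to the new bonds, N6-C9 at the transition state of path 2, 2.18 Å, and N5-C7, 2.19 Å, are about the same, and N6-C9 and N5-C7 are about equally far along at the transition state of path 2. In the other orientation, N5-C9 at the transition state of path 1, 2.14 Å, is shorter than N6-C7, 2.19 Å, and N5-C9 and N6-C7 are about equally far along at the transition state of path 1. Side by side, the two paths are about the same in the mean share of their change in bond order that the two forming bonds have made and the synchronicity, all at the transition state.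

Now the two barriers can be set against each other: the barrier in electronic energy above the separated molecules at ωB97M-V/def2-TZVP//B3LYP-D3(BJ)/def2-SVP in the gas phase of path 1 lies 1.4 kcal/mol below that of path 2. Path 1 is favoured over path 2, of the paths computed. The two ring products also stand apart in energy: the reaction energy in electronic energy between the separate, relaxed molecules of the two sides at ωB97M-V/def2-TZVP//B3LYP-D3(BJ)/def2-SVP in the gas phase on path 2, -66.1 kcal/mol, is higher than that on path 1, -67.3 kcal/mol. The geometry's own method gives a second pair of barriers: the barrier in electronic energy above the separated molecules at B3LYP-D3(BJ)/def2-SVP in the gas phase on path 2, 3.8 kcal/mol, is higher than that on path 1, 2.5 kcal/mol.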